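We start with the first thought of the forecaster, who saw nothing but the structures. Here they are on the board: `C/[N+:3]([CH2-:1])=[CH:7]\[C:4](C)=O.c1cc([C:6]#[CH:8])co1>>C[N:3]1[CH2:1][CH:8]=[C:6](c2ccoc2)[C@@H:7]1[C:4](C)=O`. As drawn, from left to right, this step is a 1,3-dipolar cycloaddition of an azomethine ylide to an alkyne. Partner A is `[CH2-:1]/[N+:3](C)=[CH:7]/[C:4](C)=O`, which bears C1, N3, C4 and C7, and partner B is `[CH:8]#[C:6]c1ccoc1`, which bears C6 and C8.

Let us read the drawing together before anything else. C1 is a bare methylene end, and C7 carries the acetyl group, whose carbonyl carbon is C4. On the other molecule, C8 is the terminal alkyne carbon, and C6 bears the furyl ring. Two bonds form, C1-C8 and C7-C6, and the product as drawn holds a new five-membered ring that contains the nitrogen.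

To the forecaster the two ends of the dipole looked quite different. The forecaster reasoned that the bare methylene end would attack first. It expected the acetyl group to hold the other end back. The forecaster thought that the terminal carbon C8 would be the open target, and that the furyl ring would spread out whatever charge developed on C6. It reasoned that both effects would point the same way, so the contact at C1-C8 should be shorter than the one at C7-C6. The forecaster judged the ylide still reactive despite its acetyl group, and it judged the aryl alkyne an adequate partner; from these it reasoned its way to a figure for the barrier. An early transition state was expected as well, since both forming bonds should still be long and the ring would be far from closed.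

Now we turn to the calculation, which locates a transition state with the acetyl carbonyl group s-cis to the N3-C7 double bond. We take the contact between the methylene end and the alkyne terminus. The optimised structure has C1-C8 at 2.23 Å at the transition state. The forecast of 2.15 Å for C1-C8 was 0.08 Å too short, which counts as a hit. At the acetyl end of the dipole, the same structure has C7-C6 at 2.71 Å. The forecast of 2.45 Å for C7-C6 was 0.26 Å too short.

How far have the new bonds come? The charges are IAO charges and the bond orders are of Wiberg's kind, in the IAO basis, at B3LYP-D3(BJ)/def2-SVP. The saddle point carries a C1-C8 bond order of 0.31 at the transition state and a C7-C6 bond order of 0.15. C1-C8 stands at 30% of its change in bond order, and C7-C6 stands at 15% of its change in bond order. On average the two forming bonds stand at 22% of their change in bond order, and the step shows a synchronicity of 0.67 at the transition state. The blind forecast that the transition state would be early holds: this is an early transition state. The path runs in one stage, and along the path C1-C8 changes before C7-C6. Turning to bonds already present in the partners, the saddle point shows a C6-C8 bond order of 2.53 at the transition state, a C7-C4 bond order of 1.18 and a C1-N3 bond order of 1.37.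

What about the frontier orbitals of the two molecules? Partner A has the HOMO of partner A at -5.2 eV at B3LYP-D3(BJ)/def2-SVP and the LUMO of partner A at -1.5 eV at B3LYP-D3(BJ)/def2-SVP. Partner B has the HOMO of partner B at -6.4 eV at B3LYP-D3(BJ)/def2-SVP and the LUMO of partner B at -0.5 eV at B3LYP-D3(BJ)/def2-SVP. That places a gap of 4.7 eV from the HOMO of partner A to the LUMO of partner B at B3LYP-D3(BJ)/def2-SVP beside a gap of 4.9 eV from the HOMO of partner B to the LUMO of partner A at B3LYP-D3(BJ)/def2-SVP. Which way does charge travel? Partner A has given up 0.10 e of charge at the transition state, and partner B has taken up 0.10 e of charge at the transition state.

Now the energy, and we fix our convention on the board. Unless the sentence names something else, read every energy as electronic energy at ωB97M-V/def2-TZVP on geometries from B3LYP-D3(BJ)/def2-SVP in the gas phase and every barrier as measured from the complex of the two partners. Getting the two molecules into shape comes at a price. Partner A asks for 6.9 kcal/mol of electronic energy to distort partner A into its transition-state shape at B3LYP-D3(BJ)/def2-SVP in the gas phase. Partner B asks for 7.1 kcal/mol of electronic energy to distort partner B into its transition-state shape at B3LYP-D3(BJ)/def2-SVP in the gas phase. Against these stands an electronic interaction energy of -14.8 kcal/mol between the two distorted partners at the transition state at B3LYP-D3(BJ)/def2-SVP in the gas phase. At the close of the path we find a reaction energy that comes to -66.8 kcal/mol between the minima at the two ends of the path, in electronic energy at ωB97M-V/def2-TZVP//B3LYP-D3(BJ)/def2-SVP in the gas phase. How high is the saddle point itself? Keeping the structures of the saddle point and of the minima on both sides as B3LYP-D3(BJ)/def2-SVP gave them, the barrier in electronic energy above the complex of the two partners in the gas phase is 7.9 kcal/mol at B3LYP-D3(BJ)/def2-SVP, 9.6 kcal/mol at M06-2X/def2-TZVP, 7.1 kcal/mol at PBE0-D3(BJ)/def2-TZVP, 10.5 kcal/mol at ωB97X-D/def2-TZVP and 9.8 kcal/mol at ωB97M-V/def2-TZVP. The blind forecast of 14.0 kcal/mol for the barrier in electronic energy above the complex of the two partners at ωB97M-V/def2-TZVP//B3LYP-D3(BJ)/def2-SVP in the gas phase was 4.2 kcal/mol too high.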